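Which bonds have to be made and broken in `C/[N:3]=[N+:4](\C)[N-:5]c1ccccc1.CO[C:6]#[CH:9]>>CO[C:6]1=[CH:9][N:5](c2ccccc2)[N:4](C)[N:3]1C`, what sits at the reacting atoms, and what is the barrier of the step?

The step drawn here, read from left to right, is a 1,3-dipolar cycloaddition of an azimine to an alkyne.

The bonds to be made are N3-C6 and N5-C9; neither atom pair is joined in the reactants. No bond has to be broken outright: N3-N4 drops to a single bond and C6-C9 drops from a triple to a double bond, so each of these atom pairs stays joined.

The azimine `C/[N:3]=[N+:4](\C)[N-:5]c1ccccc1` is an open chain of three nitrogen atoms. N3 carries a methyl group and is drawn with a double bond to N4. N4, the middle atom, carries a methyl group of its own and the formal positive charge. N5, at the other end of the chain, carries a phenyl group and the formal negative charge, and a single bond joins it to N4.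

The alkyne `CO[C:6]#[CH:9]` is methoxyacetylene. C6 carries the methoxy group through its oxygen, and C9 carries the one hydrogen. The drawn product fixes which ends meet: N3, the end with the methyl group, joins C6, the carbon with the methoxy group, and N5, the end with the phenyl group, joins C9, the carbon with the hydrogen.

At the saddle point the reacting atoms form a ring of five atoms.

The product `CO[C:6]1=[CH:9][N:5](c2ccccc2)[N:4](C)[N:3]1C` has a new ring of five atoms, with a double bond between C6 and C9 and no formal charge on any atom. In it N3 bears its methyl group and C6, N4 its methyl group, and N5 its phenyl group and C9, while C6 and C9 keep the methoxy group and the hydrogen.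

Geometries from B3LYP-D3(BJ)/def2-SVP; on them electronic energies in the gas phase, barriers from the separated molecules.

Between B3LYP-D3(BJ)/def2-SVP and B3LYP-D3(BJ)/def2-TZVP this step's barrier moves by +4.4 kcal/mol: from 12.8 kcal/mol to 17.2 kcal/mol.

Its class, 255 steps computed alike, has a median of +5.2 kcal/mol for that change, with eight of ten from +3.7 kcal/mol to +6.3 kcal/mol: this step lies inside that span.

What to allow for on a next step of this class computed alike: 1.5 kcal/mol around the barrier at B3LYP-D3(BJ)/def2-SVP with the class's median added, as in eight of ten or more of these steps.

For this step the sum is 18.0 kcal/mol and the barrier at B3LYP-D3(BJ)/def2-TZVP 17.2 kcal/mol: 0.8 kcal/mol apart, within the allowance.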